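`C[C@:9]1(c2cc(F)cc(F)c2)[CH:3]=[CH:8][CH2:7][S:2]1(=O)=O>>C/[C:9](c1cc(F)cc(F)c1)=[CH:3]\[CH:8]=[CH2:7].O=[S:2]=O`

`CC(C)C[C@@:9]1(C)[CH:3]=[CH:8][CH2:7][S:2]1(=O)=O>>CC(C)C/[C:9](C)=[CH:3]/[CH:8]=[CH2:7].O=[S:2]=O`

Read from left to right, both reactions drawn here are of one class: each is a cheletropic loss of sulfur dioxide from a 3-sulfolene to a diene.

One thing changes between the two structures: the group on C9 is a 3,5-difluorophenyl ring in the 3,5-difluorophenyl member and an isobutyl chain in the isobutyl member. The rest of the drawing is the same in both. Each starting molecule is a five-membered ring of one sulfur and four carbons, and the sulfur carries two oxygens. Going round the ring from S2, you meet C9, then C3, C8 and C7, and C7 is bonded to S2. C9 holds a methyl group and the changed group, and it has no hydrogen. C3 and C8 each hold one hydrogen and share the ring's double bond, while C7 is a methylene carbon.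

In both reactions two bonds break, C9-S2 and C7-S2. In the carbon chain that remains, C9-C3 rises to a double bond, C8-C7 rises to a double bond, and C3-C8 drops to a single bond. The changed group stands directly on a reacting atom: C9 is one end of the breaking C9-S2 bond. The products are sulfur dioxide, made up of S2 and its two oxygens, and an open-chain diene with the backbone C7, C8, C3, C9, where C9 still holds the methyl group and the changed group.

No structure is optimised anew for either level: the geometries are those of B3LYP-D3(BJ)/def2-SVP; the kind of energy and the medium stay the same throughout: electronic energy, in the gas phase; no lower barrier is named where the two lie within 1.0 kcal/mol; either member's barrier starts from the reactant at its lowest located minimum.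

For the 3,5-difluorophenyl member the barrier at B3LYP-D3(BJ)/def2-SVP is 18.0 kcal/mol, for the isobutyl member it is 22.5 kcal/mol, a gap of 4.5 kcal/mol with the 3,5-difluorophenyl member as the lower.

At B3LYP-D3(BJ)/def2-TZVP, the 3,5-difluorophenyl member has a barrier of 22.0 kcal/mol and the isobutyl member one of 25.5 kcal/mol: the two lie 3.5 kcal/mol apart, and the 3,5-difluorophenyl member has the lower barrier.

From B3LYP-D3(BJ)/def2-SVP to B3LYP-D3(BJ)/def2-TZVP the 3,5-difluorophenyl member's barrier moves by +4.0 kcal/mol and the isobutyl member's by +3.0 kcal/mol; taken as the isobutyl member's barrier less the 3,5-difluorophenyl member's, the gap is +4.5 kcal/mol at B3LYP-D3(BJ)/def2-SVP and +3.5 kcal/mol at B3LYP-D3(BJ)/def2-TZVP, a move of 1.0 kcal/mol.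

Among 438 counted pairs that 294 reactions of the class form, a barrier's move has a median size of 4.9 kcal/mol, a gap's move one of 0.5 kcal/mol, and eight of ten gaps move by no more than 1.2 kcal/mol; 266 of the pairs have a gap that is called at B3LYP-D3(BJ)/def2-SVP: at B3LYP-D3(BJ)/def2-TZVP the order is kept in 223 of these, turned round in none and too close to call in 43; this pair is one of those counted.

When a further pair of the class is taken up, the estimate of the gap at B3LYP-D3(BJ)/def2-TZVP is the gap at B3LYP-D3(BJ)/def2-SVP, to within 1.2 kcal/mol in eight cases of ten; a barrier by itself moves by 4.9 kcal/mol in the median, at least twice as far as a gap (0.5 kcal/mol); these numbers leave aside how near either level comes to the truth.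

This pair's own move of the gap, 1.0 kcal/mol, lies within the 1.2 kcal/mol that covers eight cases of ten; the 3,5-difluorophenyl member has the lower barrier at B3LYP-D3(BJ)/def2-SVP and at B3LYP-D3(BJ)/def2-TZVP alike: the order holds.

How often such an estimate holds was counted on some computed cases of the class; for further cases it may hold less often.

On the same geometries the more reliable ωB97M-V/def2-TZVP gives barriers of 32.4 kcal/mol for the 3,5-difluorophenyl member and 36.0 kcal/mol for the isobutyl member.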